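Which bonds change in the step `FC(F)(c1ccc([C@]2([C@@H](c3ncccc3)O)C[C@@]([OH:9])(C)C2)cc1)F.c1[n+:1]([C:5](=O)C)ccc(N(C)C)c1.C(=O)([O-:4])C(C)C>>FC(F)(c1ccc([C@]2(C[C@@](C)([O:9][C:5](=O)C)C2)[C@H](O)c2ncccc2)cc1)F.CC(C)C([OH:4])=O.N(C)(C)c1cc[n:1]cc1`, what do they look like at the transition state, and how large is the barrier?

O9-C5 and H9-O4 form, while C5-N1 and O9-H9 break. What happens here is an acyl transfer from an acyl pyridinium ion to an alcohol, with a carboxylate taking the proton.

The substrate is built on a four-membered carbon ring. O9 is a hydroxyl oxygen bearing H9, and its carbon also carries a methyl group. The substrate has a second hydroxyl group on the carbon that links its ring to a pyridine ring, and the product keeps that group as drawn. C5 is the acetyl carbonyl carbon, bonded to N1, the positively charged ring nitrogen of the acetyl dimethylaminopyridinium. The dimethylamino group stands on the ring carbon opposite N1. O4 is the negatively charged oxygen of the isobutyrate. In the reactant H9 is bonded to O9, and in the product it is bonded to O4.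

For the two bonds that break, the computed structure has C5-N1 measuring 1.47 Å at the reactant end of the path and an O9-H9 distance of 1.01 Å at the start of the path.

Now the transition state. How close are O9 and C5, how much has C5-N1 stretched, and where does H9 stand between O9 and O4? The calculation has 1.98 Å for O9-C5 and 1.20 Å for H9-O4 and 1.53 Å for C5-N1 and 1.22 Å for O9-H9 at the saddle.

Distances alone leave open how much of each bond is present. Here GFN2-xTB provided the Wiberg bond orders. What do the two bonds at H9 look like? Computed values are an H9-O4 bond order of 0.44 in the transition structure and an O9-H9 bond order of 0.39. And the two bonds at C5? This structure carries an O9-C5 bond order of 0.32 and a C5-N1 bond order of 0.82.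

The two new bonds have their counterpart in the product, which shows O9-C5 of length 1.37 Å at the product end of the path and an H9-O4 distance of 0.98 Å at the end of the path.

How high is the barrier? The coordinates and energies stem from OrbMol v2, a neural network potential. The potential approximates ωB97M-V/def2-TZVPD. A small network taught on like steps at the potential's target DFT level adjusted the electronic energies and left the geometries unchanged. The zero is the path's first minimum, in gas-phase electronic energy; at the start of the path the molecules lie together as a single complex. The step has a 5.4 kcal/mol barrier. The barrier is counted from one conformer and arrangement of the partners, and a lower one may exist.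

Where does the step finish in energy? The calculation shows an energy change of -21.8 kcal/mol from one end of the path to the other, with the products together as one complex. The electronic energies contain no zero-point energy, and a hydrogen moves in this step. At the end of this path the pyridine has left the carbon; a shallow tetrahedral adduct on the way is not ruled out at the reference level.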